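Let us start at the board with what the forecaster had in hand. The forecaster could see the structures, the bonds that change, the level and the medium, and it could see no number of the calculation. We put the drawing up: `C[C:1]1=[N+:8]([O-:9])CCC1.C/[CH:4]=[CH:6]\C(F)(F)F>>C[C@:1]12CCC[N:8]1[O:9][C@H:6](C(F)(F)F)[C@@H:4]2C`.

As drawn, from left to right, this step is a 1,3-dipolar cycloaddition of a nitrone to an alkene.

Partner A is `C[C:1]1=[N+:8]([O-:9])CCC1`, which bears C1, N8 and O9, and partner B is `C/[CH:4]=[CH:6]\C(F)(F)F`, which bears C4 and C6.

We read the drawing slowly. In partner A, C1 carries a methyl group and is joined to N8, and N8 carries O9. N8 has the positive formal charge and O9 the negative one. C1 and N8 sit in a five-membered ring with three methylene groups. In partner B, C4 carries a methyl group and C6 carries the trifluoromethyl group, and the two groups are drawn cis across the double bond. C1-C4 forms and O9-C6 forms. C1-N8 drops to a single bond, and C4-C6 drops to a single bond. The product keeps the five-membered ring of partner A and has a second five-membered ring through C1, C4, C6, O9 and N8, the two rings sharing C1 and N8.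

What would somebody make of this with no computer at hand? The forecaster reasoned that the trifluoromethyl group on C6 would pull electron density out of the double bond and make C4 the more electrophilic end. The forecaster mistook C1 for the nucleophilic terminus of the dipole, which in a nitrone is the oxygen, and so reasoned that the C1-C4 contact should be the shorter of the two. The forecaster expected the methyl groups on C1 and C4 to keep that contact from getting very short. For the barrier, the forecaster thought of the gap between the filled orbital of the nitrone and the empty orbital of the alkene. The forecaster reasoned that the trifluoromethyl group would narrow that gap and help. The forecaster reasoned that the cis substitution and the quaternary centre forming at C1 would take that help back. The forecaster assumed that the complex would lie below the separated partners, and it judged the barrier from there. The forecaster inferred from its two lengths that the transition state should stand midway between reactants and product.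

Now we turn to the calculation. The path has a single stage. We look at the saddle point, and the optimised structure has C1-C4 at 2.15 Å at the transition state. The forecast of 2.20 Å for C1-C4 came out 0.05 Å too long, which counts as a hit. Across the new ring, the same structure has O9-C6 at 2.05 Å. The forecast of 2.40 Å for O9-C6 came out 0.35 Å too long. The guess that C1-C4 would be the shorter contact did not hold. Then come C1-C4 at 1.57 Å at the product end of the path and O9-C6 at 1.43 Å.

How far have the bonds travelled at the saddle point? Bond orders are Wiberg bond orders in the IAO basis and charges are IAO charges, at B3LYP-D3(BJ)/def2-SVP. The bond order of C1-C4 at the transition state, 0.43, and that of O9-C6, 0.38, are about the same. The bonds already present in the partners stand with a C1-N8 bond order of 1.26 at the transition state, a C4-C6 bond order of 1.43 and an N8-O9 bond order of 1.22. Counting the forming bonds from end to end of the path, C1-C4 has made 44% of its change in bond order, and O9-C6 has made 39% of its change in bond order. On average the two forming bonds stand at 42% of their change in bond order, and the calculation assigns a synchronicity of 0.94 at the transition state. The blind forecast that the transition state would be central holds: this is a central transition state.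

We can also follow the charge between the two molecules: partner A has given up 0.07 e of charge at the transition state, and partner B has taken up 0.07 e of charge at the transition state.

That leaves the energy, so we fix our convention on the board. The setting, unless another is named: enthalpy, ωB97M-V/def2-TZVP//B3LYP-D3(BJ)/def2-SVP, the gas phase, with a barrier measured from the complex of the two partners. We begin with the cost of bending each molecule. The electronic distortion energy of partner B at B3LYP-D3(BJ)/def2-SVP in the gas phase, 13.1 kcal/mol, is smaller than that of partner A, 20.6 kcal/mol. Against that cost stands an electronic interaction energy of -25.0 kcal/mol between the two distorted partners at the transition state at B3LYP-D3(BJ)/def2-SVP in the gas phase. Across the whole step, the calculation arrives at a reaction energy of -21.2 kcal/mol between the minima at the two ends of the path, in enthalpy at ωB97M-V/def2-TZVP//B3LYP-D3(BJ)/def2-SVP in the gas phase.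

And how high is the barrier? Level after level on the same structures (the saddle point and the minima on both sides, from B3LYP-D3(BJ)/def2-SVP), the barrier in enthalpy above the complex of the two partners in the gas phase reads 16.2 kcal/mol at B3LYP-D3(BJ)/def2-SVP, 20.2 kcal/mol at B3LYP-D3(BJ)/def2-TZVP, 20.2 kcal/mol at M06-2X/def2-TZVP, 17.2 kcal/mol at ωB97X-D/def2-SVP and 19.2 kcal/mol at ωB97M-V/def2-TZVP. The blind forecast of 19.0 kcal/mol for the barrier in enthalpy above the complex of the two partners at ωB97M-V/def2-TZVP//B3LYP-D3(BJ)/def2-SVP in the gas phase came out 0.2 kcal/mol too low, which counts as a hit.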